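How high is the barrier of this step, and what exactly does that number stand for?

Let us start with what is drawn: `CO[C:7]([CH:4]=[CH2:5])=[CH2:9].O=[N+]([O-])/[CH:2]=[CH:6]/C(F)(F)F>>CO[C:7]1=[CH:4][CH2:5][C@@H:6](C(F)(F)F)[C@H:2]([N+](=O)[O-])[CH2:9]1`. In the first molecule, a methoxy group sits on C7, right next to the end carbon C9. In the second, the two carbons of the double bond each carry a group: a nitro group on C2 and a trifluoromethyl group on C6. Two new bonds are drawn: C5-C6 forms and C9-C2 forms. C4-C7 rises to a double bond. C5-C4 drops to a single bond, C7-C9 drops to a single bond, and C6-C2 drops to a single bond. The product holds a ring of six carbon atoms.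

The step drawn here, read from left to right, is a Diels-Alder reaction.

The forecaster reasoned that the methoxy group would push electron density toward C9. It reasoned that the nitro and trifluoromethyl groups would withdraw electrons from the other partner. The forecaster expected this polarised pairing to bring the barrier well below that of an unsubstituted pair. For the energy of the whole step, the forecaster reasoned that two carbon-carbon pi bonds would give way to two new sigma bonds. It expected a strongly exothermic step, since electronic energies carry no zero-point or thermal corrections. The forecaster assumed that the fluorinated, nitrated product would be comparably stable.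

Now to the number, and its convention comes first: what follows is electronic energy at ωB97M-V/def2-TZVP on geometries from B3LYP-D3(BJ)/def2-SVP in the gas phase, with each barrier counted from the separated molecules, wherever nothing else is named. The saddle point is exo, and its reacting atoms form a ring of six atoms. The climb to it comes out as a barrier of 13.4 kcal/mol above the separated molecules, in electronic energy at ωB97M-V/def2-TZVP//B3LYP-D3(BJ)/def2-SVP in the gas phase. The blind forecast of 12.0 kcal/mol for the barrier in electronic energy above the separated molecules at ωB97M-V/def2-TZVP//B3LYP-D3(BJ)/def2-SVP in the gas phase lies 1.4 kcal/mol under the calculated value and counts as a hit.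

That figure belongs to one way of evaluating the energy, and the same saddle point can be evaluated in others. One set of structures, the saddle point and the minima on both sides as optimised at B3LYP-D3(BJ)/def2-SVP, gives a barrier in electronic energy above the separated molecules in the gas phase of 5.3 kcal/mol at B3LYP-D3(BJ)/def2-SVP, 15.1 kcal/mol at B3LYP/6-31G(d), 4.6 kcal/mol at B3LYP-D3(BJ)/6-31G(d), 9.7 kcal/mol at ωB97X-D/def2-SVP and 13.4 kcal/mol at ωB97M-V/def2-TZVP. The level that supplied the geometries serves as the reference for each comparison. Take the comparisons one at a time, beginning with the smaller basis set without the dispersion term: set against B3LYP-D3(BJ)/def2-SVP, B3LYP/6-31G(d)//B3LYP-D3(BJ)/def2-SVP raises the barrier, counted from the separated molecules, by 9.8 kcal/mol; both barriers are in electronic energy in the gas phase. With that term restored, set against B3LYP-D3(BJ)/def2-SVP, B3LYP-D3(BJ)/6-31G(d)//B3LYP-D3(BJ)/def2-SVP moves the barrier, counted from the separated molecules, by 0.7 kcal/mol: the two values count as about the same; both barriers are in electronic energy in the gas phase. The remaining comparison concerns a different functional: set against B3LYP-D3(BJ)/def2-SVP, ωB97X-D/def2-SVP//B3LYP-D3(BJ)/def2-SVP raises the barrier, counted from the separated molecules, by 4.4 kcal/mol; both barriers are in electronic energy in the gas phase.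

Finally, where does the step lead? The path delivers a -42.3 kcal/mol reaction energy between the minima at the two ends of the path, in electronic energy at ωB97M-V/def2-TZVP//B3LYP-D3(BJ)/def2-SVP in the gas phase. The geometry's own level gives a -39.7 kcal/mol reaction energy between the minima at the two ends of the path, in electronic energy at B3LYP-D3(BJ)/def2-SVP in the gas phase. The separated species show a -54.9 kcal/mol reaction energy between the separate, relaxed molecules of the two sides, in electronic energy at ωB97M-V/def2-TZVP//B3LYP-D3(BJ)/def2-SVP in the gas phase. The blind forecast of -38.0 kcal/mol for the reaction energy in electronic energy between the separate, relaxed molecules of the two sides at ωB97M-V/def2-TZVP//B3LYP-D3(BJ)/def2-SVP in the gas phase lies 16.9 kcal/mol over the calculated value.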